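Which bonds have to break, and which have to be made, in `Fc1c(F)c(F)c([C:9]2=[CH:2][C@@H:4]3[CH:3]=[CH:1][C@H:10]2[CH2:6][CH2:7]3)c(F)c1F>>Fc1c(F)c(F)c(-[c:9]2[cH:2][cH:4][cH:3][cH:1][cH:10]2)c(F)c1F.[CH2:6]=[CH2:7]`?

The step drawn here, read from left to right, is a retro-Diels-Alder loss of an alkene from a bicyclooctadiene to an arene.

C4-C7 and C10-C6 break. They are the two single bonds that tie the saturated bridge to the rest of the bicycle. Neither end of that bridge finds a new partner on the right-hand side.

What is the molecule on the left? C4 and C10 are its two bridgeheads, and three bridges run between them. One is C2 and C9, joined by a double bond. One is C3 and C1, also joined by a double bond. The third is C6 and C7, joined by a single bond.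

What stands on the right? There are two molecules. One is ethene, built from C6 and C7, and there C6-C7 rises to a double bond. The other is a pentafluorobiphenyl, in which C9, C2, C4, C3, C1 and C10 make up a benzene ring. C4-C2, C4-C3, C9-C10 and C10-C1, drawn single on the left, gain double-bond character in that ring. C2-C9 and C1-C3, drawn double on the left, are drawn as bonds of the same ring on the right.

What sits at these atoms? C9 carries the pentafluorophenyl group, and C10 is its neighbour in the bicycle. C4 and C10 each bear one hydrogen, as do C2, C3 and C1. C6 and C7 are methylene groups on the left and the two methylene ends of ethene on the right.

Each reaction energy is taken between the separate, relaxed molecules of the two sides; one set of geometries, optimised at B3LYP-D3(BJ)/def2-SVP, serves both levels; all energies are electronic energies in the gas phase.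

This step's reaction energy reads -8.0 kcal/mol at B3LYP/def2-SVP and -0.6 kcal/mol at B3LYP-D3(BJ)/def2-SVP: the reaction energy shifts by +7.4 kcal/mol.

In this class, with 149 steps counted, the shift has its median at +8.0 kcal/mol; +7.2 kcal/mol to +9.4 kcal/mol holds eight of ten; among those counted, this step lies inside that span.

On a further step of the class, add 8.0 kcal/mol to the value at B3LYP/def2-SVP, and the result estimates its reaction energy at B3LYP-D3(BJ)/def2-SVP, usually to within 1.4 kcal/mol (how far the span above reaches from its median); it is the shift's spread that the margin measures: how near either level comes to the true value is another matter.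

On this step: -8.0 kcal/mol plus 8.0 kcal/mol gives 0.0 kcal/mol, where B3LYP-D3(BJ)/def2-SVP gives -0.6 kcal/mol; 0.6 kcal/mol apart, inside the margin.

How often such an estimate holds was counted on some computed cases of the class; for further cases it may hold less often.

This step's reaction energy is better taken from ωB97M-V/def2-TZVP, which on the same geometries gives +2.5 kcal/mol. Whether the step is uphill or downhill therefore depends on the level.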